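Which bonds form and which break in each? `CN[c:9]1[n:3][nH:7]c[cH:6]1>>CN[C@@H:9]1[N-:3][NH:7]C=[C+:6]1` is the first reaction and `C[NH:5]O.[H]/N=[C:13](\N)[C:10]#N>>C[N:5](O)[C:10]#N.[H]/N=[CH:13]\N` is the second.

Start with the first reaction. C9-H6 forms and C6-H6 breaks. Those are the only two bonds that appear or vanish in the drawing: H6 leaves C6 and lands on C9, its neighbour in the ring. C9-N3 drops to a single bond, but it stays a bond.

The second reaction has a longer list, with two bonds forming and two breaking. H5-C13 forms and N5-C10 forms. N5-H5 breaks and C13-C10 breaks.

Now the molecules, for later reference. Take the reactant of the ring shift, `CN[c:9]1[n:3][nH:7]c[cH:6]1`. It is a five-membered ring with two neighbouring nitrogens, N3 and N7, and three carbons. N7 carries a hydrogen and N3 carries none. C9 stands between N3 and C6 and bears a methylamino group. C6 carries H6 and is bonded to the one unlabelled ring carbon, which closes the ring back to N7.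

The product is `CN[C@@H:9]1[N-:3][NH:7]C=[C+:6]1`. The ring still has five atoms, the same ones in the same sequence. C9 now bears four different groups: the former H6, the methylamino group, N3 and C6, and the drawing marks it as a stereocentre. N3 ends with a negative formal charge and C6 with a positive one. C6 has a double bond to the unlabelled ring carbon and no hydrogen left. N7 still has its hydrogen. Nothing leaves and nothing joins: one molecule goes in, one comes out, with the same atoms. What is new at the end is a saturated ring carbon at C9 and a pair of opposite formal charges on a molecule that is neutral overall. No bond between heavy atoms is made or cut anywhere in this drawing.

Next, the two partners of the swap. In `C[NH:5]O`, a small open molecule, N5 bears a methyl group, a hydroxyl group and H5. The other partner, `[H]/N=[C:13](\N)[C:10]#N`, is built around C13, which bears a nitrogen through a double bond, an amino group and a cyano group whose carbon is C10. Neither partner has a ring.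

On the right side stand two molecules again. In `C[N:5](O)[C:10]#N`, N5 keeps its methyl and hydroxyl groups and now bears the cyano group through C10. In `[H]/N=[CH:13]\N`, C13 keeps its doubly bonded nitrogen and its amino group, and H5 stands where the cyano group stood. Put plainly, the hydrogen and the cyano group trade places between N5 and C13. The triple bond of the cyano group is there on both sides. The methyl and hydroxyl groups on N5 and the amino group on C13 are bystanders: none of their bonds changes. No formal charge appears in any of these four structures. The reacting atoms form a ring of four atoms at the transition state, namely N5, H5, C13 and C10, and that ring is gone again on the product side.

Reading the two drawings side by side: in each reaction a carbon ends with a hydrogen that it did not carry at the start. In the ring shift that carbon is C9, and the hydrogen comes from the next carbon along. In the swap it is C13, and the hydrogen comes from a nitrogen on the other molecule. The differences are plain too. One reaction keeps its ring and its skeleton and ends with formal charges. The other has no ring in any drawn molecule, ends with neutral structures, and moves a whole cyano group from carbon to nitrogen.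

Count what stands left of each arrow: the second reaction starts from two molecules, the first reaction from one; in both a hydrogen is among the atoms whose bonds form or break.

Each arrow stands for one step, with one saddle point between its left and right sides. All barriers here stand at ωB97M-V/def2-TZVP on geometries from B3LYP-D3(BJ)/def2-SVP in the gas phase; the first reaction's barriers are counted from the minimum at the reactant end of the path, the second's from the separated molecules. A frequency calculation at B3LYP-D3(BJ)/def2-SVP gives the zero-point and thermal terms; the temperature is 298.15 K. The barrier of the first reaction, kind by kind, in kcal/mol: 90.2 (electronic energy), 87.6 (with zero-point energy), 87.4 (enthalpy), 87.8 (free energy, harmonic, 1 atm), 87.8 (free energy, low modes after Grimme, 1 M). For the second reaction, in kcal/mol: 77.8 in electronic energy, 75.8 with zero-point energy, 75.2 as an enthalpy, 87.9 as a free energy (harmonic, 1 atm), 86.2 as a free energy (low modes after Grimme, 1 M).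

Recall the count of what goes in: one ring in the first drawing, two partners in the second. Moving the standard state from 1 atm to 1 M lowers the free-energy barrier by 1.9 kcal/mol at 298.15 K (RT ln 24.46) where two molecules become one saddle point, as in the second reaction, and leaves it as it is where one species goes in, as in the first reaction. The low modes' treatment after Grimme moves the first reaction's barrier by about 0.0 and the second's by about +0.3 kcal/mol in the last step, apart from the standard state.

Back to the hydrogens that move in both drawings: zero-point energy shifts the first reaction's barrier by -2.6 and the second reaction's by -2.0 kcal/mol; 0.6 kcal/mol lies between the two steps, and the lower one is the first reaction's. Set the ring shift of the first reaction beside the swap of the second, and the first reaction's barrier is the higher in both: by 12.4 kcal/mol in electronic energy and by 1.6 kcal/mol in free energy (low modes after Grimme, 1 M), a gap narrower by 10.8 kcal/mol. One reaction moves a hydrogen to the neighbouring carbon inside a ring, and the other trades a hydrogen for a cyano group between two molecules. Counted as the first reaction's barrier less the second's, the gap goes from +12.4 kcal/mol in electronic energy to +1.6 kcal/mol in free energy (low modes after Grimme, 1 M); of this change by -10.8 kcal/mol, zero-point energy gives -0.6, the step to enthalpy +0.4, the step to free energy -12.3 and the last step +1.7 kcal/mol. No step moves the gap as far as the step to free energy; what the step to free energy gives, the last step takes back in part.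

Now the shift inside one ring and the swap between two molecules again: from enthalpy to free energy (harmonic, 1 atm) the second reaction's barrier shifts by +12.7 and the first reaction's by +0.4 kcal/mol; 12.3 kcal/mol lies between the two steps, and the higher one is the second reaction's.

One molecule enters the first reaction and is still one structure at its saddle point. The first reaction: translation 0.0, rotation 0.0, vibrations +0.4 kcal/mol: together the step of +0.4 kcal/mol from enthalpy to free energy (harmonic, 1 atm). Two molecules enter the second reaction and are one structure at their saddle point, joined through the ring of N5, H5, C13 and C10. The second reaction's step from enthalpy to free energy (harmonic, 1 atm), +12.7 kcal/mol, by its parts: +10.7 from translation, +5.6 from rotation, -3.6 kcal/mol from vibrations. With one drawn molecule left of the first arrow and two left of the second, of the two steps from enthalpy to free energy, the motion of whole molecules (translation and rotation) gives +16.3 in the second reaction and 0.0 kcal/mol in the first reaction: in the second reaction the vibrations give back a part of what the lost motion costs. For the ring shift and the swap, the step from enthalpy to free energy is the higher for the reaction from two molecules, as in 100 of 100 pairs of this kind. At the saddle point the two partners are one structure: what were free motions of two whole molecules are vibrations of one; that costs entropy, and so free energy at 298.15 K.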